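Let us start with what we have on the board: `o1[cH:3][cH:7][cH:4][cH:9]1.N#CC/[N:1]=[CH:8]/c1ccccc1>>N#CC[N:1]1[C@H:9]2O[C@H:3]([CH:7]=[CH:4]2)[C@@H:8]1c1ccccc1`. C8 carries a phenyl ring, and N1 carries a cyanomethyl group. C3 and C9 are the two carbons next to the ring oxygen of furan, while C7 and C4 are the inner pair of the same ring. Two bonds form, C3-C8 and C9-N1. C7-C4 rises to a double bond, and C8-N1 drops to a single bond. The oxygen stays in place and ends up as a bridge in the product. At the transition state the reacting atoms form a ring of six atoms, and the arrangement is endo.

The step drawn here, read from left to right, is a hetero-Diels-Alder reaction of a diene with a heterodienophile.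

What would we guess from the drawing alone? The forecaster reasoned that furan would be a sluggish diene, since giving up its aromatic character would cost a real price. The imine was thought to be weakly activated. It reasoned that the cyanomethyl group would lower the empty orbital somewhat. A carbon-nitrogen double bond should also part with its pi bond less willingly than an activated alkene. One would then expect a barrier close to that of furan with a plain alkene, eased slightly by the nitrogen substituent. The forecaster argued that two sigma bonds would replace two pi bonds, and that ring stabilisation and phenyl conjugation would be lost. The reaction energy should then lie somewhat below the separated molecules.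

Now we need a convention: the level is ωB97M-V/def2-TZVP//B3LYP-D3(BJ)/def2-SVP in the gas phase, the energies are given in electronic energy and a barrier is counted from the separated molecules, unless something else is named. For the saddle point we write down a barrier that comes to 28.1 kcal/mol in electronic energy above the separated molecules at ωB97M-V/def2-TZVP//B3LYP-D3(BJ)/def2-SVP in the gas phase.

The blind forecast of 29.0 kcal/mol for the barrier in electronic energy above the separated molecules at ωB97M-V/def2-TZVP//B3LYP-D3(BJ)/def2-SVP in the gas phase lies 0.9 kcal/mol over the calculated value and counts as a hit.

Let us walk through the kinds of energy. Zero-point energy brings us to a barrier that comes to 29.2 kcal/mol in electronic energy with zero-point energy above the separated molecules at ωB97M-V/def2-TZVP//B3LYP-D3(BJ)/def2-SVP in the gas phase. Enthalpy comes next, with a barrier that comes to 28.6 kcal/mol in enthalpy above the separated molecules at ωB97M-V/def2-TZVP//B3LYP-D3(BJ)/def2-SVP in the gas phase. Turning to free energy, we have a barrier that comes to 41.9 kcal/mol in free energy (harmonic, 1 atm) above the separated molecules at ωB97M-V/def2-TZVP//B3LYP-D3(BJ)/def2-SVP in the gas phase. Treating the low modes after Grimme, we reach a barrier that comes to 42.6 kcal/mol in free energy (low modes after Grimme, 1 atm) above the separated molecules at ωB97M-V/def2-TZVP//B3LYP-D3(BJ)/def2-SVP in the gas phase.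

The standard state of a free energy for dissolved molecules is the reference concentration at which each species is counted. On the molar scale we find a barrier that comes to 40.0 kcal/mol in free energy (harmonic, 1 M) above the separated molecules at ωB97M-V/def2-TZVP//B3LYP-D3(BJ)/def2-SVP in the gas phase. The low modes after Grimme on that same scale give us a barrier that comes to 40.7 kcal/mol in free energy (low modes after Grimme, 1 M) above the separated molecules at ωB97M-V/def2-TZVP//B3LYP-D3(BJ)/def2-SVP in the gas phase.

Now, where does the step lead? The two sides show a reaction energy that comes to -1.9 kcal/mol in electronic energy between the separate, relaxed molecules of the two sides at ωB97M-V/def2-TZVP//B3LYP-D3(BJ)/def2-SVP in the gas phase.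

The blind forecast of -6.0 kcal/mol for the reaction energy in electronic energy between the separate, relaxed molecules of the two sides at ωB97M-V/def2-TZVP//B3LYP-D3(BJ)/def2-SVP in the gas phase lies 4.1 kcal/mol under the calculated value.

The path itself has a reaction energy that comes to 4.2 kcal/mol in electronic energy between the minima at the two ends of the path at ωB97M-V/def2-TZVP//B3LYP-D3(BJ)/def2-SVP in the gas phase. Its end points also carry a reaction energy that comes to 10.7 kcal/mol in electronic energy between the minima at the two ends of the path at B3LYP-D3(BJ)/def2-SVP in the gas phase.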